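Can a calculation separate the exo path from the endo path in this ring closure? Start with the reaction as drawn: `[CH2:8]=[NH+:1][CH2-:7].C/[CH:6]=[CH:3]\OC(F)(F)F>>C[C@H:6]1[CH2:8][NH:1][CH2:7][C@H:3]1OC(F)(F)F`. A chemist planning this ring sees two small molecules and a short list of bonds to make. The dipole `[CH2:8]=[NH+:1][CH2-:7]` is a chain of three heavy atoms, C8, N1 and C7, with a positive charge drawn on N1 and a negative charge drawn on C7. The alkene `C/[CH:6]=[CH:3]\OC(F)(F)F` carries a methyl group on C6 and a trifluoromethoxy group on C3.

Two bonds form: C8-C6 joins one end of the dipole to the methyl-bearing carbon, and C7-C3 joins the other end to the carbon with the trifluoromethoxy group. C8-N1 drops to a single bond, and so does C6-C3. The product `C[C@H:6]1[CH2:8][NH:1][CH2:7][C@H:3]1OC(F)(F)F` is a ring of five atoms, C6, C8, N1, C7 and C3, with the drawn charges gone and a hydrogen left on N1. Its two stereocentres, C6 and C3, are drawn the same way on both paths.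

The fork therefore lies in the name of the path and in the shape of its transition state. In each path the reacting atoms form a ring of five atoms, one path being exo and the other endo. Three things are open. How far has each new bond come at each transition state? What barrier does each path have? Where do the two transition states differ?

To judge how far bonds have come, bond orders are Wiberg bond orders in the IAO basis and charges are IAO charges, at B3LYP-D3(BJ)/def2-SVP. Take the exo path. The optimised structure has 2.46 Å for C8-C6 and 2.49 Å for C7-C3 at the exo transition state. At the exo transition state, C8-C6 and C7-C3 are about equally far along.

Now the other path. Its optimised structure has 2.49 Å for C8-C6 and 2.45 Å for C7-C3 at the endo transition state. C8-C6 and C7-C3 are about equally far along at the endo transition state.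

Next come the barriers, and both paths start from the same two molecules. Here the level is ωB97M-V/def2-TZVP//B3LYP-D3(BJ)/def2-SVP in the gas phase, energies are told in electronic energy and a barrier is measured from the separated molecules, save where something else is named. Set side by side in the calculation, the barrier in electronic energy above the separated molecules at ωB97M-V/def2-TZVP//B3LYP-D3(BJ)/def2-SVP in the gas phase on the exo path, 1.0 kcal/mol, and that on the endo path, 1.9 kcal/mol, are about the same. What does the gap between them come to? The barrier in electronic energy above the separated molecules at ωB97M-V/def2-TZVP//B3LYP-D3(BJ)/def2-SVP in the gas phase of the endo path and that of the exo path lie 0.9 kcal/mol apart, which counts as about the same. The exo path and the endo path lie too close to name a winner.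

Where, then, do the transition states differ? Of the quantities compared between them, the two paths are about the same in the C8-C6 distance, the charge on C8, the charge on C7, the charge on C6 and the charge on C3, all at the transition state. The next bond to ask about is C7-C3, and here C7-C3 at the endo transition state, 2.45 Å, is shorter than that bond at the exo transition state, 2.49 Å. Inside each structure the two forming bonds can be set against each other as well. For the exo path, C8-C6 at the exo transition state, 2.46 Å, and C7-C3, 2.49 Å, are about the same. For the endo path, C7-C3 at the endo transition state, 2.45 Å, is shorter than C8-C6, 2.49 Å.

How far along the path do these structures stand? The transition state is early in both paths.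

Then the product side, with the same drawn ring at the end of each path. The reaction energy in electronic energy between the separate, relaxed molecules of the two sides at ωB97M-V/def2-TZVP//B3LYP-D3(BJ)/def2-SVP in the gas phase on the exo path, -74.0 kcal/mol, and that on the endo path, -74.5 kcal/mol, are about the same.

And what of the method that produced the geometries? The barrier in electronic energy above the separated molecules at B3LYP-D3(BJ)/def2-SVP in the gas phase on the exo path, -1.2 kcal/mol, and that on the endo path, -0.4 kcal/mol, are about the same.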